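At the reactant end of the path, before any bond has started to change, there is a single open-chain molecule and no partner. The step as drawn is `CC/[N:6]=[C:9](\C)[N-:8][N+:4]#[C:7]C>>CC[n:6]1[c:7](C)[n:4][n:8][c:9]1C`. The step drawn here, read from left to right, is a ring closure of an N-imidoyl nitrile imine to a 4H-1,2,4-triazole.

What does the reactant hold? Its reacting atoms form one unbranched chain, running N6, C9, N8, N4, C7. N6 and C9 are joined by a double bond, C9 and N8 by a single bond, N8 and N4 by a single bond, and N4 and C7 by a triple bond. Formal charges stand on two neighbouring atoms of this chain: minus on N8, plus on N4. The molecule as a whole is neutral.

What sits on those atoms? N6 carries an ethyl group, bound through its methylene carbon. C9 carries a methyl group, and C7 carries another. N8 and N4 carry no substituent. The two ends of the chain are thus N6, with its ethyl group, and C7, with its methyl group.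

Which bond forms, and which breaks? One bond forms: C7-N6, which joins the two ends of the chain, so a ring closes. No connection between atoms is cut, and every link of the reactant is still there in the product.

What becomes of the bonds along the chain? Write the product with localised bonds and the answer can be read off. C9-N6 drops to a single bond. N8-C9 rises to a double bond. C7-N4 is a triple bond in the reactant and a double bond in the product. The two formal charges are gone, and no atom of the product bears one.

What does the product look like? It is a five-membered ring of three nitrogens and two carbons. Going round it, N6 is bonded to C7 and to C9, C7 to N4, N4 to N8, and N8 to C9. The groups stay where they were: the ethyl group on N6, a methyl group on each of C7 and C9. N6 therefore stands between the two methyl-bearing carbons, and N4 and N8 lie side by side across the ring from it, with no substituent on either.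

A bond's progress is the share made of its change in Wiberg bond order from end to end of the path; the energies, electronic, in the gas phase, at B3LYP-D3(BJ)/def2-SVP, count from the minimum at the reactant end of the path. 4.5 kcal/mol is the barrier, -57.7 kcal/mol the reaction energy. The saddle point in numbers: C7-N6 2.49 Å (bond order 0.18).

At the saddle point the forming bond has come 11% of its way; its class, 39 steps computed alike, has a median of 11%, with eight of ten from 10% to 12%: this step lies at that median. Of these steps the half with a reaction energy of -50.8 kcal/mol or under has its saddle points at a median of 11%, the other half at 11%: within a point of each other: in this class the two halves do not part; this step is of the more downhill half. Beside two other classes computed alike, from the most downhill on, each with its median reaction energy and the median of how far the bonds have come at its saddle points: this step's class, 39 steps: -50.8 kcal/mol, 11%; a 1,3-dipolar cycloaddition of a sulfine (a thiocarbonyl oxide) to an alkene, 511 steps: -32.1 kcal/mol, 37%; a 1,5-shift of an acyl group from oxygen to nitrogen, 35 steps: -6.4 kcal/mol, 37%. A next step of this step's class has one point to allow for around the class's median: eight of ten or more of its steps keep within that. At the more reliable ωB97M-V/def2-TZVP the median reaction energy for this step's class would be about -59 kcal/mol in place of -50.8 kcal/mol. At ωB97M-V/def2-TZVP the median reaction energy for the 1,3-dipolar cycloaddition of a sulfine to an alkene would be about -28 kcal/mol in place of -32.1 kcal/mol.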